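I begin with the drawn structures. Here is the step: `c1cn([C@@H]2O[C@H](/C=C/[CH:8]=[CH:1]/C(OCC)=O)[C@H]([C@H]2O)O)c([nH]c1=O)=O.[CH:5]1C[CH:7]=[CH:9][CH:6]=1>>c1(ccn(c(=O)[nH]1)[C@@H]1O[C@@H]([C@@H](O)[C@H]1O)/C=C/[C@H:8]1[C@H:1](C(OCC)=O)[C@@H:5]2C[C@H:7]1[CH:9]=[CH:6]2)=O`. The substrate is the long molecule on the left. Its chain holds an ester group on C1, a double bond between C1 and C8, and on C8 an alkenyl link to a sugar ring that carries a uracil. The cyclopentadiene is the small ring on the right. Its double bonds are C7-C9 and C6-C5, and C9-C6 joins them. I compare the product. C8-C7 forms. C1-C5 forms. C1-C8 falls to a single bond. C7-C9 and C6-C5 drop to single bonds. C9-C6 becomes double. That is all I can read off the drawing.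

The drawing shows a Diels-Alder reaction.

Now the forecast. The forecaster was given the drawings, the changing bonds, the method and what was asked, and no number. The forecaster reasoned that the ester group would lower the acceptor orbital of the C1-C8 double bond and put its largest coefficient on C8. It reasoned that C8-C7 should therefore run ahead of C1-C5. The forecaster thought that the alkenyl group on C8 would temper this. It argued that the group should spread the acceptor orbital along the chain and hinder C8. The forecaster expected the extended dienoate to give up part of its delocalisation at the transition state. The forecaster concluded that the transition state should be moderately uneven, with C8-C7 the shorter forming bond and C1-C5 the longer one.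

On the energy, the forecaster pictured a simple acrylate meeting cyclopentadiene as the reference. The forecaster reasoned that a substituent at the beta position should raise that barrier through hindrance and lost conjugation of the dienoate. It thought the distant uracil and diol groups would add only a little.

I turn to the calculation. The neural network potential OrbMol v2 provided the energies and geometries. The potential was trained to match ωB97M-V with def2-TZVPD. Energies and geometries both include a correction from a small network trained on similar steps at the potential's target DFT level. Values are gas-phase electronic energy, measured from the complex of both partners.

How high is the step? The calculation gives a barrier of 20.0 kcal/mol. The blind forecast of 18.0 kcal/mol for the barrier turned out 2.0 kcal/mol too low. For the overall change I have an energy change of -22.9 kcal/mol, from start to end of the path. Just one starting arrangement and conformer of the partners was followed.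

Now the bonds at the transition state. GFN2-xTB yielded both the charges and the Wiberg bond orders. The new pair shows a bond order of 0.32 for C8-C7 at the saddle point and a bond order of 0.32 for C1-C5. The drawn double bonds show a bond order of 1.41 for C1-C8, a bond order of 1.45 for C7-C9 and a bond order of 1.45 for C6-C5. The remaining bond carries a bond order of 1.41 for C9-C6.

Charge next. The substrate has taken up electron density at the transition state, and the cyclopentadiene has given up electron density at the transition state.

Now the distances. The product has C8-C7 at 1.56 Å at the path's end and C1-C5 measuring 1.57 Å at the path's product end. The saddle point has C8-C7 of length 2.19 Å. The forecast of 2.15 Å for C8-C7 turned out 0.04 Å too short. The other new bond shows C1-C5 at 2.20 Å at the saddle point. The guess of 2.33 Å for C1-C5 turned out 0.13 Å too long. The carbonyl group on the alkene lies away from the diene (exo), and the other approach is not told here.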